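`[BH3-:8][NH3+:6].COC[C:5](c1ccncc1)=[O:1]>>[BH2:8][NH2:6].COC[C@@H:5](c1ccncc1)[OH:1]`

`[BH3-:8][NH3+:6].COC[C:5](c1ccco1)=[O:1]>>[BH2:8][NH2:6].COC[C@H:5](c1ccco1)[OH:1]`

One class holds both reactions shown: taken from left to right as drawn, either one is a transfer of two hydrogens from an amine borane to a carbonyl group.

The 4-pyridyl member and the 2-furyl member share one molecule on the left-hand side, the amine borane `[BH3-:8][NH3+:6]`, and one on the right-hand side, `[BH2:8][NH2:6]`. Beside the amine borane stands a ketone, `COC[C:5](=[O:1])c1ccncc1` in the 4-pyridyl member and `COC[C:5](=[O:1])c1ccco1` in the 2-furyl member. Its carbonyl carbon C5 is double-bonded to O1 and carries a methoxymethyl chain. Across from it stands a secondary alcohol, `COC[C@H:5]([OH:1])c1ccncc1` in the 4-pyridyl member and `COC[C@@H:5]([OH:1])c1ccco1` in the 2-furyl member. There C5 carries four different groups: O1, the former H8, the methoxymethyl chain and the ring.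

The right-hand side of both members has two new bonds, H6-O1 and H8-C5. Two bonds are gone, H6-N6 and B8-H8. C5-O1 drops to a single bond, and the formal charges on B8 and N6 are gone.

The one group that is changed is the ring on C5. In the 4-pyridyl member it is a six-membered ring with its nitrogen opposite the attachment carbon. In the 2-furyl member it is a five-membered ring with its oxygen next to the attachment carbon. On both sides of each reaction the ring is bonded directly to C5, an atom whose bonds change. None of the changing bonds lies in the ring.

Reaction energies are ranked with their signs, the more negative being the lower, and not ranked at 1.0 kcal/mol or less apart; only the level changes; the reaction energies stay electronic and in the gas phase; the four numbers rest on the structures optimised at B3LYP-D3(BJ)/def2-SVP; both reaction energies are defined alike: the difference between the separate, relaxed molecules of the two sides, with the left-hand side subtracted.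

At B3LYP/def2-SVP, -22.3 kcal/mol is computed as the reaction energy of the 4-pyridyl member, -19.4 kcal/mol as that of the 2-furyl member, so that the 4-pyridyl member lies 2.9 kcal/mol lower.

For the reaction energy at B3LYP-D3(BJ)/def2-SVP the calculation returns -21.5 kcal/mol for the 4-pyridyl member and -18.5 kcal/mol for the 2-furyl member: a difference of 3.0 kcal/mol, and the 4-pyridyl member lies lower.

The difference, the 2-furyl member's reaction energy less the 4-pyridyl member's, is itself a reaction energy: that of a formal exchange, the 2-furyl member's reaction run forwards and the 4-pyridyl member's run backwards.

As the level changes, the 4-pyridyl member's reaction energy shifts by +0.8 kcal/mol, the 2-furyl member's by +0.9 kcal/mol; the difference reads +2.9 kcal/mol at B3LYP/def2-SVP and +3.0 kcal/mol at B3LYP-D3(BJ)/def2-SVP and so changes by 0.1 kcal/mol.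

In this class, where 275 pairs of 255 reactions are counted, by size, reaction energies shift by 0.5 kcal/mol in the median and differences change by 0.3 kcal/mol; eight in ten differences change by no more than 0.6 kcal/mol; ranking is possible at B3LYP/def2-SVP for 204 pairs: at B3LYP-D3(BJ)/def2-SVP the ranking comes out the same in 189, opposite in none, too close to call in 15; the pairs counted for the class include this pair.

Looking ahead to the next pair of this class, take the difference at B3LYP-D3(BJ)/def2-SVP to be its value at B3LYP/def2-SVP: within 0.6 kcal/mol of that value eight times out of ten; the ranking is kept in 189 of 204 ranked pairs; a difference changes by 0.3 kcal/mol in the median, a reaction energy on its own shifts by 0.5 kcal/mol: more, though not twice as much; the counts compare one setting with the other and give no verdict on either level.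

The rule, applied to this pair, misses by 0.1 kcal/mol, within the 0.6 kcal/mol allowed; and the 4-pyridyl member keeps the lower reaction energy from B3LYP/def2-SVP to B3LYP-D3(BJ)/def2-SVP.

How often such an estimate holds was counted on some computed cases of the class; for further cases it may hold less often.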